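Drawn as `Fc1ccccc1[C:9]#[N+:7][S-:6].c1coc([C:4]#[CH:8])n1>>Fc1ccccc1-[c:9]1[n:7][s:6][c:4](-c2ncco2)[cH:8]1`, the step brings together two molecules that each hold a ring on a reacting carbon. C9 carries an ortho-fluorophenyl ring. Next to C9 stands N7, with a formal positive charge, and at the end of the chain stands S6, with a formal negative charge. In the other molecule C4 carries an oxazole ring, joined through the ring carbon between oxygen and nitrogen, and C8 carries a hydrogen. Two bonds form, C9-C8 and S6-C4, and the product holds a five-membered ring of C9, N7, S6, C4 and C8, with the fluorophenyl ring on C9 and the oxazole ring on C4. As drawn, from left to right, this step is a 1,3-dipolar cycloaddition of a nitrile sulfide to an alkyne.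

The saddle point and the minima on both sides were optimised at B3LYP-D3(BJ)/def2-SVP, and each other level in this discussion is a single point on those geometries. Two questions stay open for this one saddle point. How high does its barrier stand at each level? And how far, and in which direction, does each number lie from the number at the level of the geometry?

Energies are given in electronic energy at B3LYP-D3(BJ)/def2-SVP in the gas phase, unless something else is named, and a barrier is counted from the separated molecules. On that footing the step has a barrier of 4.6 kcal/mol in electronic energy above the separated molecules at B3LYP-D3(BJ)/def2-SVP in the gas phase. The first single point yields a barrier of 12.1 kcal/mol in electronic energy above the separated molecules at B3LYP/6-31G(d)//B3LYP-D3(BJ)/def2-SVP in the gas phase. The next single point, with another basis set, carries a barrier of 11.8 kcal/mol in electronic energy above the separated molecules at B3LYP/def2-SVP//B3LYP-D3(BJ)/def2-SVP in the gas phase. The third single point returns a barrier of 6.8 kcal/mol in electronic energy above the separated molecules at PBE0-D3(BJ)/def2-TZVP//B3LYP-D3(BJ)/def2-SVP in the gas phase. The last pair of single points opens with a barrier of 9.0 kcal/mol in electronic energy above the separated molecules at ωB97X-D/def2-SVP//B3LYP-D3(BJ)/def2-SVP in the gas phase. Its second member, with another basis set, returns a barrier of 11.6 kcal/mol in electronic energy above the separated molecules at ωB97X-D/6-311+G(d,p)//B3LYP-D3(BJ)/def2-SVP in the gas phase.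

Now the reaction energies, in the same order of levels. The level of the geometry gives a -85.7 kcal/mol reaction energy in electronic energy between the separate, relaxed molecules of the two sides at B3LYP-D3(BJ)/def2-SVP in the gas phase. For the first single point the calculation arrives at a -78.5 kcal/mol reaction energy in electronic energy between the separate, relaxed molecules of the two sides at B3LYP/6-31G(d)//B3LYP-D3(BJ)/def2-SVP in the gas phase. The next one yields a -77.9 kcal/mol reaction energy in electronic energy between the separate, relaxed molecules of the two sides at B3LYP/def2-SVP//B3LYP-D3(BJ)/def2-SVP in the gas phase. The third carries a -94.5 kcal/mol reaction energy in electronic energy between the separate, relaxed molecules of the two sides at PBE0-D3(BJ)/def2-TZVP//B3LYP-D3(BJ)/def2-SVP in the gas phase. The last pair opens with a -91.9 kcal/mol reaction energy in electronic energy between the separate, relaxed molecules of the two sides at ωB97X-D/def2-SVP//B3LYP-D3(BJ)/def2-SVP in the gas phase. Its second member returns a -87.1 kcal/mol reaction energy in electronic energy between the separate, relaxed molecules of the two sides at ωB97X-D/6-311+G(d,p)//B3LYP-D3(BJ)/def2-SVP in the gas phase.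

What remains is the distance of each barrier from the barrier at the level of the geometry, again in the same order. For the first single point, going from B3LYP-D3(BJ)/def2-SVP to B3LYP/6-31G(d)//B3LYP-D3(BJ)/def2-SVP, in electronic energy in the gas phase, raises the barrier, counted from the separated molecules, by 7.5 kcal/mol. On the dispersion term alone, at B3LYP-D3(BJ)/def2-SVP, in electronic energy, the D3(BJ) dispersion term lowers the barrier, counted from the separated molecules, by 7.2 kcal/mol. Turning to the third single point, going from B3LYP-D3(BJ)/def2-SVP to PBE0-D3(BJ)/def2-TZVP//B3LYP-D3(BJ)/def2-SVP, in electronic energy in the gas phase, raises the barrier, counted from the separated molecules, by 2.3 kcal/mol. For the last pair, going from B3LYP-D3(BJ)/def2-SVP to ωB97X-D/def2-SVP//B3LYP-D3(BJ)/def2-SVP, in electronic energy in the gas phase, raises the barrier, counted from the separated molecules, by 4.5 kcal/mol. In the second member of that pair, going from B3LYP-D3(BJ)/def2-SVP to ωB97X-D/6-311+G(d,p)//B3LYP-D3(BJ)/def2-SVP, in electronic energy in the gas phase, raises the barrier, counted from the separated molecules, by 7.1 kcal/mol.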